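Student: What happens in `COC[CH2:9][C:1]Cl>>COC/[CH:9]=[CH:1]\Cl`, and how far does its barrier depend on the kind of calculation behind it?

Tutor: The bond to make is H9-C1 and the bond to break is H9-C9. As drawn, from left to right, this step is a 1,2-shift of hydrogen in a singlet carbene. Let us read the two structures slowly, starting with the reactant, `COC[CH2:9][C:1]Cl`. At its left end stands a methoxy group, a methyl group on oxygen. The oxygen carries an unlabelled methylene carbon, and that carbon is joined to C9. C9 is a methylene carbon as well: it bears two hydrogens, H9 and one other, along with the chain carbon and C1. C1 ends the chain. It is the carbene carbon, bonded to two neighbours, C9 and a chlorine atom, and it bears no hydrogen at all. The molecule carries no formal charge, and a single bond joins C9 to C1.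

The step has one molecule on each side, with no partner, and the atoms on the two sides are the same: four carbons, one oxygen, one chlorine and seven hydrogens. The atoms beyond C9, the methylene carbon and the methoxy group, keep their bonds as drawn. H9 is the atom that changes its place, between two carbons that are directly bonded. C9-C1 rises to a double bond.

The product, `COC/[CH:9]=[CH:1]\Cl`, is new in that double bond: C1 now bears the former H9 and the chlorine atom, C9 bears its remaining hydrogen and the methoxymethyl group, and the chlorine atom and the methoxymethyl group stand on the same side of it as drawn.

Barriers from the reactant at its lowest located minimum, in electronic energy, in the gas phase, on geometries optimised at B3LYP-D3(BJ)/def2-SVP. +0.3 kcal/mol: by so much this step's barrier moves from B3LYP-D3(BJ)/def2-SVP, 9.4 kcal/mol, to B3LYP-D3(BJ)/def2-TZVP, 9.7 kcal/mol. Eight of ten of the 117 steps of its class computed alike show a move between +0.3 kcal/mol and +1.8 kcal/mol, with a median of +1.0 kcal/mol: this step lies at the lower edge of that span. A next step of this class computed alike: its barrier at B3LYP-D3(BJ)/def2-SVP plus the class's median, give or take 0.8 kcal/mol, is what to expect at B3LYP-D3(BJ)/def2-TZVP: it held in eight of ten or more of these steps. For this step the sum is 10.4 kcal/mol and the barrier at B3LYP-D3(BJ)/def2-TZVP 9.7 kcal/mol: 0.7 kcal/mol apart, within the allowance; taken as it is, the barrier at B3LYP-D3(BJ)/def2-SVP misses that at B3LYP-D3(BJ)/def2-TZVP by 0.3 kcal/mol; this step is one of the 117 steps counted.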